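The ring of atoms in which the bonds change is assembled from two partners, as the reaction `Br[C:2]#[N+:3][O-:9].C[C:7](C)=[CH:4]Cl>>C[C:7]1(C)[O:9][N:3]=[C:2](Br)[C@H:4]1Cl` draws it. At the transition state the reacting atoms form a ring of five atoms: C2, N3 and O9 from one partner, C4 and C7 from the other. The partner `Br[C:2]#[N+:3][O-:9]` carries bromine on C2, a triple bond from C2 to N3 and a single bond from N3 to O9, with a formal plus charge on N3 and a formal minus charge on O9. Its two ends are therefore C2 and O9, with N3 between them. The partner `C[C:7](C)=[CH:4]Cl` has a double bond between C4 and C7; C4 bears chlorine and one hydrogen, and C7 bears two methyl groups. The ring closes when the two ends of the one partner join the two alkene carbons of the other. C2 is joined to C4, the carbon with the chlorine, so C2-C4 forms. O9 is joined to C7, the carbon with the two methyl groups, so O9-C7 forms. These are the two bonds that form. C2 now has three neighbours, bromine, N3 and C4, and C2-N3 drops to a double bond. C4-C7 drops to a single bond. The formal charges on N3 and O9 are absent from the product as drawn. That product, `C[C:7]1(C)[O:9][N:3]=[C:2](Br)[C@H:4]1Cl`, is a five-membered ring that runs from C7 through O9, N3, C2 and C4 back to C7. C7 has four neighbours, and C4 is a stereocentre, drawn with one configuration. What remains is the height of the barrier on the way to this ring.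

Energies are electronic, at B3LYP-D3(BJ)/def2-SVP; the barrier is counted from the complex of the two partners; each number in a solvent rests on single points at the gas-phase geometries and is set against the gas phase; 0.5 kcal/mol or less counts as about the same. The step from the two partners to this ring has a barrier of 14.1 kcal/mol in the gas phase. The conductor-like model raises the barrier by 0.5 kcal/mol in acetonitrile and raises it by 0.3 kcal/mol in toluene: both count as about the same as in the gas phase. SMD lowers the barrier by 0.5 kcal/mol in acetonitrile and lowers it by 0.3 kcal/mol in toluene: both count as about the same as in the gas phase. Between the conductor-like model and SMD the barrier differs most for acetonitrile: by 1.0 kcal/mol, SMD's being the lower. Charges are IAO charges. The labelled atoms are C2, which bears the bromine, N3, O9, C4, which bears the chlorine, and C7, which bears the two methyl groups; at them C2-C4 and O9-C7 form, C2-N3 drops to a double bond, C4-C7 drops to a single bond, and O9-N3 is drawn single on both sides. The labelled atoms bear 0.17 e less charge, whatever its sign, at the transition state than at the reactant end of the path. Take 100 steps computed alike whose labelled atoms bear over 0.10 e less charge, signs aside, at the transition state: acetonitrile in the conductor-like model lowers the barrier in 31 of them, leaves it about the same in 36 and raises it in 33; this step is among the 36 with about the same barrier; in SMD acetonitrile leaves this step's barrier about the same.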